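`C[C:8]1=[C:1](c2cccc(F)c2)[CH2:2][O:6][S@@:7](=O)[CH2:9]1`

The bonds to settle are C9-S7 and C2-O6, and the drawn reaction holds both: `C[C:8]1=[C:1](c2cccc(F)c2)[CH2:2][O:6][S@@:7](=O)[CH2:9]1>>C[C:8]([C:1](c1cccc(F)c1)=[CH2:2])=[CH2:9].O=[S:7]=[O:6]`. The step drawn here, read from left to right, is a retro-hetero-Diels-Alder loss of sulfur dioxide from a sultine to a diene.

The left side is one molecule, `C[C:8]1=[C:1](c2cccc(F)c2)[CH2:2][O:6][S@@:7](=O)[CH2:9]1`, a six-membered ring of four carbons, one oxygen and one sulfur. C8 and C1 share the ring's double bond. C1 is also bonded to C2, a methylene carbon that carries O6. O6 is singly bonded to S7, and S7 is bonded to the methylene carbon C9, which closes the ring at C8. S7 also bears an oxygen outside the ring, joined by a double bond, and it is a stereocentre as drawn.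

The right side is two molecules. One is the open-chain diene `[CH2:9]=[C:8](C)[C:1](=[CH2:2])c1cccc(F)c1`, with C9 and C2 as its methylene ends and C8 and C1 as its inner carbons. The other is sulfur dioxide, `O=[S:7]=[O:6]`, made up of S7, O6 and the oxygen already double-bonded to S7.

C9-S7 breaks and C2-O6 breaks, and the ring is gone. No pair of atoms that is unbonded on the left is bonded on the right. The new double bonds stand between atoms that are already neighbours: C9-C8 rises to a double bond, C1-C2 rises to a double bond and O6-S7 rises to a double bond. C8-C1 drops to a single bond.

C8 carries a methyl group. C1 carries a phenyl ring with fluorine at the meta position. Both levels are run on one set of geometries, from B3LYP-D3(BJ)/def2-SVP; reaction energies are differences between the separate, relaxed molecules of the two sides; the comparison is of electronic energies in the gas phase. At B3LYP-D3(BJ)/def2-SVP this step's reaction energy is 16.7 kcal/mol; at ωB97M-V/def2-TZVP it is 10.3 kcal/mol: the reaction energy shifts by -6.4 kcal/mol. In this class, with 326 steps counted, the shift has its median at -5.8 kcal/mol; -6.9 kcal/mol to -4.1 kcal/mol holds eight of ten; among those counted, this step lies inside that span. For a further step of this class, the reaction energy at ωB97M-V/def2-TZVP is estimated as the one at B3LYP-D3(BJ)/def2-SVP less 5.8 kcal/mol; the margin is 1.7 kcal/mol (how far the span above reaches from its median); that margin is on the change of level alone. On this step: 16.7 kcal/mol less 5.8 kcal/mol gives 10.9 kcal/mol, where ωB97M-V/def2-TZVP gives 10.3 kcal/mol; the difference, 0.6 kcal/mol, is inside the margin.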